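The question is which bonds change in the step `C[S@:7](=[O:4])[C:9]1(c2ccccc2)CCC[CH2:1]1>>C[S:7][OH:4].c1ccc([C:9]2=[CH:1]CCC2)cc1`, and how high its barrier is. The step drawn here, read from left to right, is a sulfoxide syn elimination. The reacting atoms sit in and on a five-membered carbocycle. C9 is a quaternary ring carbon: beside its two ring neighbours it carries a phenyl group and the sulfinyl sulfur S7. S7 is a stereocentre and also carries a methyl group and the oxygen O4, drawn with a double bond to sulfur. C1 is the ring methylene next to C9, and H1 is one of its two hydrogens. Two bonds break, C9-S7 and C1-H1, and one forms, H1-O4. The step gives two molecules. In the ring, C1-C9 rises to a double bond: the product is a cyclopentene in which C9 bears the phenyl group and C1 a single hydrogen. In the other molecule, S7 bears the methyl group and O4, now joined to it by a single bond, and O4 bears the former H1. The geometries come from B3LYP-D3(BJ)/def2-SVP; the barriers, electronic energies in the gas phase, count from the reactant at its lowest located minimum. +1.2 kcal/mol: by so much this step's barrier moves from M06-2X/def2-TZVP, 32.5 kcal/mol, to ωB97M-V/def2-TZVP, 33.7 kcal/mol. Its class, 121 steps computed alike, has a median of +1.5 kcal/mol for that change, with eight of ten from +1.0 kcal/mol to +1.8 kcal/mol: this step lies inside that span. What carries over to a next step computed alike is the barrier at M06-2X/def2-TZVP plus the class's median, with an allowance of 0.5 kcal/mol, as an estimate of the barrier at ωB97M-V/def2-TZVP: for eight of ten or more of the counted steps the allowance was enough. Left as it stands, this step's 32.5 kcal/mol at M06-2X/def2-TZVP lies 1.2 kcal/mol from its barrier at ωB97M-V/def2-TZVP; counting the median in, the sum is 34.0 kcal/mol, the distance 0.3 kcal/mol: within the allowance. This step is itself among the 121 steps counted.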